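Start with what you can read off the drawing, the groups on and next to the reacting atoms: `Fc1cccc(-c2ccc[n:8]c2)c1.C[C:9](=[O:4])[O:1][OH:2]>>Fc1cccc(-c2ccc[n+:8]([O-:2])c2)c1.C[C:9]([OH:4])=[O:1]`. The step drawn here, read from left to right, is an oxidation of a pyridine at nitrogen to its N-oxide by a peracid. What sits at N8 on the left? N8 is the ring nitrogen of a pyridine and bears no substituent. A fluorophenyl group stands on the ring carbon beta to N8, with the fluorine meta to the link between the rings. And the partner? It is peracetic acid, and you should read it atom by atom. C9 carries a methyl group, a double bond to O4 and a single bond to O1. O1 is joined to O2 through the peroxide link, and H2 sits on O2. What stands on the right? You again have two molecules. One is the N-oxide of that pyridine, drawn with a positive formal charge on N8 and a negative formal charge on O2. The other is acetic acid, with the former H2 now on O4. Which bonds are new on the product side? N8-O2 forms, and H2-O4 forms. Which are gone? O2-H2 breaks, and O2-O1 breaks. Between C9 and its two oxygens the drawing changes as well: O1-C9 rises to a double bond, and C9-O4 drops to a single bond. Each reaction energy is the difference between the separate, relaxed molecules of the two sides: what the product side has, less what the reactant side has; energies, geometries and harmonic frequencies alike come from B3LYP-D3(BJ)/def2-SVP, gas phase; the class is one in which two molecules become two others. This step's reaction energy is -25.5 kcal/mol in electronic energy and -25.0 kcal/mol with zero-point energy: a correction of +0.5 kcal/mol. The correction is a change in zero-point energy, the energy that every vibration keeps even at absolute zero: the product side's less the reactant side's. Leaving the class aside and counting all 2,071 computed steps in which two molecules become two others, none larger than 23 non-hydrogen atoms, the median of the corrections is +1.2 kcal/mol and four in five fall between -0.2 kcal/mol and +1.8 kcal/mol; for a step whose class is not counted, that gives: electronic reaction energy plus 1.2 kcal/mol, margin 1.4 kcal/mol. A step run backwards has the opposite correction, though, so that estimate holds only for steps like those counted. For the 58 steps counted in this class alone the correction has a median of +0.6 kcal/mol and spans +0.5 kcal/mol to +0.7 kcal/mol in four cases of five; this step lies at the lower end of that range. Knowing the class sharpens the estimate: add 0.6 kcal/mol to the electronic reaction energy of a further step to reach the one with zero-point energy, margin 0.1 kcal/mol, that range's farthest reach from its median; the margins told here describe the correction's spread, not the reaction energy's accuracy. For this step the coarser estimate is -24.3 kcal/mol, the computed value -25.0 kcal/mol: 0.7 kcal/mol away, inside the coarser rule's margin of 1.4 kcal/mol. The class's rule on this step: -25.5 kcal/mol plus 0.6 kcal/mol gives -24.9 kcal/mol, 0.1 kcal/mol from the computed -25.0 kcal/mol, inside the class's margin of 0.1 kcal/mol; on this step the class's rule is the closer of the two.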